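`C[N-:9][N+:6]#[C:4]C(F)(F)F.N#CC[CH:1]=[CH2:8]`

The five atoms in which the bonds change are C4, N6 and N9 of `C[N-][N+]#CC(F)(F)F` and C1 and C8 of `C=CCC#N`; at the transition state they form a ring of five atoms. With labels on these atoms the reaction is `C[N-:9][N+:6]#[C:4]C(F)(F)F.N#CC[CH:1]=[CH2:8]>>C[N:9]1[N:6]=[C:4](C(F)(F)F)[CH2:8][C@H:1]1CC#N`.

The drawn structures fix what has to happen. In the three-atom partner, C4 carries the trifluoromethyl group and is drawn with a triple bond to N6, which bears the formal positive charge. N9 carries a methyl group and the formal negative charge. In the alkene, C8 is the terminal methylene carbon, and C1 bears the methylene group that leads to the cyano group. Two bonds form: C4-C8 is a new bond, and N9-C1 is a new bond. The bond C4-N6 drops to a double bond, and C8-C1 drops to a single bond. In the product `C[N:9]1[N:6]=[C:4](C(F)(F)F)[CH2:8][C@H:1]1CC#N` both formal charges are gone, C1 is a stereocentre next to N9, and C8 is a ring methylene next to C4.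

Three matters are left open by the drawings. How high is the barrier? Where along the bond changes does the transition state lie? And where do the two new bonds stand near each end of the path?

Some conventions are needed beforehand. For the energies, the level is B3LYP-D3(BJ)/def2-SVP in the gas phase and the energies are given in electronic energy, unless something else is named; a barrier is counted from the complex of the two partners. For the electronic descriptors, charges are IAO charges and bond orders are Wiberg bond orders in the IAO basis.

The natural place to begin is the reactant end, and the things to look at there are the two gaps that have to close, from C4 to C8 and from N9 to C1. In the calculation, at 2% of the stretch of the path in which the bonds change the electronic energy at B3LYP-D3(BJ)/def2-SVP in the gas phase is 4.5 kcal/mol above the complex of the two partners, with C4-C8 at 2.66 Å (bond order 0.06), N9-C1 at 2.83 Å (0.05).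

Next comes the top of the profile. The computed path has a 7.4 kcal/mol barrier in electronic energy above the complex of the two partners at B3LYP-D3(BJ)/def2-SVP in the gas phase. A single-point energy on the same geometries gives a 10.8 kcal/mol barrier in electronic energy above the complex of the two partners at ωB97M-V/def2-TZVP//B3LYP-D3(BJ)/def2-SVP in the gas phase. As for the location of this point, the transition state lies at 31% of the stretch of the path in which the bonds change. In the classification that the calculation itself supplies, judged by how far the bond changes have come, the transition state is early. As for the shape of the profile, the path has a single stage.

For each new bond the calculation marks a midpoint of its own. For the carbon-carbon contact, C4-C8 is half changed at 46% of the stretch of the path in which the bonds change. For the nitrogen-carbon contact, N9-C1 is half changed at 58% of that stretch.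

What remains is the product end, where the same two distances are to be read again, now as ring bonds of the five-membered heterocycle, alongside the energy of the system: at 97% of the stretch of the path in which the bonds change the electronic energy at B3LYP-D3(BJ)/def2-SVP in the gas phase is 45.4 kcal/mol below the complex of the two partners, with C4-C8 at 1.54 Å (bond order 0.98), N9-C1 at 1.70 Å (0.86).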